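How far along its path does the saddle point of this step lie, and where does that place it among the steps of its class?

The groups at the reacting atoms can be read from the drawn reaction, `O=c1o[c:1](-c2ccccc2)[cH:4][cH:6][cH:3]1.CC(=O)[C:5]#[CH:7]>>CC(=O)[C:5]1=[CH:7][C@@H:3]2C(=O)O[C@@:1]1(c1ccccc1)[CH:4]=[CH:6]2`. On the pyrone `O=c1[cH:3][cH:6][cH:4][c:1](-c2ccccc2)o1`, C1 carries the phenyl group and is bonded to the ring oxygen. C4 stands next to C1 and carries one hydrogen, and C6 carries one hydrogen too. C3 also carries one hydrogen and is bonded to the lactone carbonyl carbon, whose other ring neighbour is the ring oxygen. The pyrone ring as drawn has six atoms, five carbons and one oxygen. On the alkyne `[CH:7]#[C:5]C(C)=O`, C5 carries the acetyl group, and C7 is the terminal carbon with its one hydrogen.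

The step drawn here, read from left to right, is a Diels-Alder reaction of a 2-pyrone with an alkyne.

The product is `CC(=O)[C:5]1=[CH:7][C@H:3]2[CH:6]=[CH:4][C@:1]1(c1ccccc1)OC2=O`. Two bonds form. C3-C7 joins the hydrogen-bearing end of the alkyne to the ring carbon beside the lactone carbonyl. C1-C5 joins the acetyl-bearing carbon of the alkyne to the phenyl-bearing ring carbon. No bond breaks in the step as drawn, and four bonds change order. C6-C4 rises to a double bond. C3-C6 drops to a single bond. C4-C1 drops to a single bond. C7-C5, a triple bond in the alkyne, drops to a double bond.

In the product, C1 carries the phenyl group, the ring oxygen, C4 and C5, and no hydrogen. C3 carries its hydrogen, the lactone carbonyl carbon, C6 and C7. These two carbons are the bridgeheads of the product, and three bridges of two atoms each run between them. One bridge is C4 and C6 with their double bond. Another is C5 and C7 with theirs, the acetyl group staying on C5. The third is the lactone carbonyl carbon with the ring oxygen. Both bridgeheads are stereocentres as drawn.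

At B3LYP-D3(BJ)/def2-SVP in the gas phase: electronic energies, counted from the complex of the two partners; a bond's progress is the share made of its change in Wiberg bond order between the path's two ends. 21.6 kcal/mol is the barrier, -22.8 kcal/mol the reaction energy. The saddle point has C3-C7 at 1.93 Å (bond order 0.50) and C1-C5 at 2.67 Å (bond order 0.16). At the saddle point the two forming bonds have come 33% of their way on the mean; its class, 157 steps computed alike, has a median of 33%, with eight of ten from 31% to 35%: this step lies inside that span. Of these steps the half with a reaction energy of -31.9 kcal/mol or under has its saddle points at a median of 32%, the other half at 34%: in this class the bonds have come less far at the saddle points of the more downhill steps; this step is of the less downhill half. Three classes, computed alike and ordered by their median reaction energies, each with that median and, behind it, the median of how far the bonds have come at its saddle points: 31 steps of the kind a 1,3-dipolar cycloaddition of a nitrile ylide to an imine: -57.1 kcal/mol, 26%; this step's own class, 157 steps: -31.9 kcal/mol, 33%; 494 steps of the kind a retro-hetero-Diels-Alder loss of carbon dioxide from a 3,6-dihydro-2-pyranone to a diene: -0.4 kcal/mol, 53%. A next step of this step's class has 2 points to allow for around the class's median: eight of ten or more of its steps keep within that; less far the more downhill that next step is.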